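`Clc1ccccc1[C:3]#[N+:6][O-:1].CCO[C:4]#[CH:9]`

Notes on this step, for later use. Bonds to make: C3-C9 and O1-C4, in `Clc1ccccc1[C:3]#[N+:6][O-:1].CCO[C:4]#[CH:9]>>CCO[c:4]1[o:1][n:6][c:3](-c2ccccc2Cl)[cH:9]1`. As drawn, from left to right, this step is a 1,3-dipolar cycloaddition of a nitrile oxide to an alkyne.

Taking the partners one at a time. In `Clc1ccccc1[C:3]#[N+:6][O-:1]`, C3 carries the chlorophenyl ring and is triply bonded to N6; N6 has the formal positive charge, and O1, bonded to N6, has the formal negative charge. In `CCO[C:4]#[CH:9]`, C4 carries the ethoxy group and is triply bonded to C9, and C9 is the terminal carbon with one hydrogen on it. So the atoms that take a new bond are C3 and O1, the two ends of the chain through N6, and C4 and C9, the two carbons of the alkyne. Joining C3 to C9 and O1 to C4 closes a ring. In `CCO[c:4]1[o:1][n:6][c:3](-c2ccccc2Cl)[cH:9]1`, the atoms O1, N6, C3, C9 and C4 make up a five-membered ring: three of these atoms come from one partner and two from the other. The chlorophenyl ring stays on C3, the ethoxy group stays on C4, and C9 keeps its hydrogen. O1 stays bonded to N6, so the new ring holds the oxygen and the nitrogen side by side.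

Two matters are open: where the transition state sits on the path, and how C3-C9 and O1-C4 run against each other.

Conventions for these notes: what follows is electronic energy at B3LYP-D3(BJ)/def2-SVP in the gas phase, with each barrier counted from the complex of the two partners, wherever nothing else is named. The bond orders are of Wiberg's kind, in the IAO basis. The path runs in one stage.

Where does the transition state lie? The transition state is reached at 17% of the stretch of the path in which the bonds change. Is that early or late? Early or late is judged here by the bond orders: on average the two forming bonds have come 17% of their way at the transition state (early under 40%, late over 60%), which makes it early; the place on the way, in per cent of the stretch, is a second measure.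

The atoms to watch now are C3 and C9, and O1 and C4: 17% into the stretch of the path in which the bonds change, the electronic energy at B3LYP-D3(BJ)/def2-SVP in the gas phase stands at 15.3 kcal/mol above the complex of the two partners; C3-C9 is 2.15 Å long (bond order 0.29), O1-C4 is 2.67 Å long (0.13).

How high is the barrier? The calculation gives a 15.3 kcal/mol barrier in electronic energy above the complex of the two partners at B3LYP-D3(BJ)/def2-SVP in the gas phase. Next to it stands an 18.8 kcal/mol barrier in electronic energy above the complex of the two partners at ωB97M-V/def2-TZVP//B3LYP-D3(BJ)/def2-SVP in the gas phase.

Do C3-C9 and O1-C4 change together or one after the other? Along the path O1-C4 lags behind C3-C9. On the progress of each bond, C3-C9 has made half of its change by 33% of the stretch of the path in which the bonds change, and O1-C4 has made half of its change by 64% of that stretch.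

Back on the path, the atoms to look at are O1 and C4, with C3 and C9 alongside: 97% into the stretch of the path in which the bonds change, the electronic energy at B3LYP-D3(BJ)/def2-SVP in the gas phase stands at 70.3 kcal/mol below the complex of the two partners; C3-C9 is 1.45 Å long (bond order 1.19), O1-C4 is 1.47 Å long (1.01).

The path goes on beyond the point at 97% of that stretch: the energy there is still 8.7 kcal/mol above the minimum at the product end of the path. The step comes with a reaction energy that comes to -79.0 kcal/mol in electronic energy between the minima at the two ends of the path at B3LYP-D3(BJ)/def2-SVP in the gas phase.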